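I begin with what the forecaster could see: the two drawn structures, the list of bonds that change, and the questions asked. It saw no number of the calculation.

I look at the same drawings. The reactant is `C[C:2]1=N[CH:7]=[C:8](C)C[NH:3]1`, a single six-membered ring. The product is `C[C:2]1=N[CH:7]1[C:8]1(C)C[NH:3]1`, with two three-membered rings joined by C8-C7. I read off the changes. C2-C7 forms. N3-C8 forms. N3-C2 breaks. C8-C7 is drawn double in the reactant and drops to a single bond in the product. The four reacting atoms C2, N3, C8 and C7 make a ring of four at the saddle point.

Now the forecaster's reasoning, kept brief. The forecaster reasoned that the conjugation of the reactant would be given up. It reasoned that two small rings side by side should place the product high above the reactant. The forecaster concluded that the transition state should therefore look like the product, which it called late. It expected both new bonds, C2-C7 and N3-C8, to be close to closed at that point. The forecaster judged that changing three bonds in one motion should be costly, and it guessed its barrier from that thought.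

I turn to the picture at the saddle point, geometry before energy. The calculation gives C2-C7 at 1.55 Å and N3-C8 at 2.09 Å and N3-C2 at 2.11 Å at the transition state. I set the two bonds at nitrogen side by side: N3-C8 at the transition state, 2.09 Å, and N3-C2, 2.11 Å, are about the same.

Lengths are one thing; I also want to know what share of its change each bond has made. One convention is needed for that: by bond order is meant the Wiberg bond order in the IAO basis, by charge the IAO charge, at B3LYP-D3(BJ)/def2-SVP on the data set's geometries. The calculation gives C2-C7 with a bond order of 0.73 at the transition state and N3-C8 with a bond order of 0.30. On how far each has come: C2-C7 has made 75% of its change in bond order, and N3-C8 has made 30% of its change in bond order. For the bond that breaks, N3-C2 has made 72% of its change in bond order. Averaged, the three forming and breaking bonds have made 59% of their change in bond order on average. The former double bond appears as C8-C7 with a bond order of 1.31.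

Now I need energies, and that needs a convention too: the level is B3LYP-D3/TZVP in the gas phase and the energies are given in electronic energy, unless something else is named; a barrier is counted from the reactant as the data set optimised it on its own. The energies are the RGD1 data set's own, at B3LYP-D3/TZVP; the set assigned the saddle point to this reaction with a trained classifier and reports no path followed from it at a DFT level; bond orders and charges are ours, at B3LYP-D3(BJ)/def2-SVP on the data set's geometries.

How high is the saddle point? The calculation gives a barrier of 107.7 kcal/mol in electronic energy at B3LYP-D3/TZVP in the gas phase (above the reactant as the data set optimised it on its own). Where does the product stand? The calculation gives a reaction energy of 56.0 kcal/mol in electronic energy at B3LYP-D3/TZVP in the gas phase (between the molecules of the two sides, each as the data set optimised it on its own). For the back reaction it gives a 51.7 kcal/mol reverse barrier in electronic energy at B3LYP-D3/TZVP in the gas phase (above the product as the data set optimised it on its own).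

I go through the guesses one by one. On the height: the blind forecast of 80.0 kcal/mol for the barrier in electronic energy at B3LYP-D3/TZVP in the gas phase (above the reactant as the data set optimised it on its own) came out 27.7 kcal/mol too low. On the carbon-carbon bond: the blind forecast of 1.80 Å for C2-C7 at the transition state came out 0.25 Å too long. On the new bond at nitrogen: the forecast of 1.90 Å for N3-C8 came out 0.19 Å too short. On the character of the saddle point: the blind forecast that the transition state would be late does not hold: this is a central transition state.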